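What does a single methoxy group on the ring do to the closure of an azido-substituted oxazole onto its own ring nitrogen? The two structures differ at one ring carbon: it bears a methoxy group in the methoxy member, `COc1coc(N=[N+]=[N-])n1`, and a hydrogen in the hydrogen member, `[N-]=[N+]=Nc1ncco1`. In both, the five-membered ring holds one oxygen, one nitrogen and three carbons. The labels of the step are those of `COc1co[c:8]([N:6]=[N+:3]=[N-:4])[n:1]1>>COc1co[c:8]2[n:6][n:3][n:4][n:1]12`. C8 lies between the ring oxygen and N1, and it carries the azido chain N6, N3, N4, with N4 at its end. N1-N4 is the one bond that forms. The varied carbon is bonded to N1, and it neither gains nor loses a bond itself; its neighbour N1 gains one. Two questions are open. How high is the barrier in each member? And how far has the new bond come at each transition state?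

For the energies, the level is ωB97M-V/def2-TZVP//B3LYP-D3(BJ)/def2-SVP in the gas phase and the energies are given in electronic energy, unless something else is named; a barrier is counted from the reactant at its lowest located minimum. Between the two structures, from the hydrogen member to the methoxy member the barrier in electronic energy above the reactant at its lowest located minimum at ωB97M-V/def2-TZVP//B3LYP-D3(BJ)/def2-SVP in the gas phase goes up by 1.4 kcal/mol, from 27.3 kcal/mol to 28.7 kcal/mol.

Now the transition states. The methoxy group stands next to N1. The bond to ask about is therefore the one at that atom, N1-N4. For this question, bond orders are Wiberg bond orders in the IAO basis, at B3LYP-D3(BJ)/def2-SVP. On the new bond, the share of its change in bond order that N1-N4 has made at the transition state of the hydrogen member, 45%, and that at the transition state of the methoxy member, 48%, are about the same. Along the path of the ring closure, the transition state is central in both members.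

The remaining question is where the step ends. For the closed ring, the reaction energy in electronic energy between the separate, relaxed molecules of the two sides at ωB97M-V/def2-TZVP//B3LYP-D3(BJ)/def2-SVP in the gas phase for the methoxy member, 12.6 kcal/mol, is higher than that for the hydrogen member, 9.0 kcal/mol. For a second view of the two barriers, the barrier in electronic energy above the reactant at its lowest located minimum at B3LYP-D3(BJ)/def2-SVP in the gas phase for the methoxy member, 31.2 kcal/mol, is higher than that for the hydrogen member, 29.5 kcal/mol.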